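`O=[c:7]1[o:9][n:2][c:5](-[c:8]2ccc(C(F)(F)F)o2)[o:1]1>>O=[C:7]=[O:9].FC(F)(F)c1cc[c:8]([N:2]=[C:5]=[O:1])o1`

`COc1cc[c:8](-[c:5]2[n:2][o:9][c:7](=O)[o:1]2)o1>>COc1cc[c:8]([N:2]=[C:5]=[O:1])o1.O=[C:7]=[O:9]`

The two reactions drawn here belong to one class: read from left to right, each is a loss of carbon dioxide from a dioxazolone to an isocyanate (the Lossen type).

One change separates the two structures: the trifluoromethyl member carries a trifluoromethyl group where the methoxy member carries a methoxy group, and every other atom is the same. Each reactant is a five-membered dioxazolone ring joined to a furan ring. The dioxazolone ring runs C5, N2, O9, C7, O1 and back to C5, with a carbonyl oxygen outside the ring on C7. C5 is the ring carbon that holds the furan, through the furan carbon C8. Both members change the same bonds as drawn. C8-N2 forms. C8-C5 breaks, N2-O9 breaks, C7-O1 breaks. C5-O1 rises to a double bond. O9-C7 rises to a double bond. The changed group stands on the furan carbon across the furan oxygen from C8. That puts it further off: its carbon gains and loses no bond, and it is not bonded to an atom that does, with the furan oxygen lying between it and C8. The products are the same pair in both members, apart from that group: carbon dioxide, made of C7, O9 and the carbonyl oxygen, and the furan with its group and an isocyanate chain of N2, C5 and O1 on C8.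

A gap is called only where it is larger than 1.0 kcal/mol; one set of geometries, from the gas phase, serves both media; every barrier below is an electronic energy at B3LYP-D3(BJ)/def2-SVP; the two barriers have one kind of zero: the reactant at its lowest located minimum.

The trifluoromethyl member comes to a barrier of 40.8 kcal/mol in the gas phase, the methoxy member to one of 38.1 kcal/mol: the two lie 2.7 kcal/mol apart, and the methoxy member has the lower barrier.

In a conductor-like polarizable continuum model of toluene the barrier is 41.1 kcal/mol for the trifluoromethyl member and 36.8 kcal/mol for the methoxy member; the gap is 4.3 kcal/mol, and the lower barrier is the methoxy member's.

The barriers move by +0.3 kcal/mol for the trifluoromethyl member and by -1.3 kcal/mol for the methoxy member between the gas phase and the conductor-like model of toluene; the gap between the two, counted as the methoxy member's barrier less the trifluoromethyl member's, changes from -2.7 kcal/mol to -4.3 kcal/mol, by 1.6 kcal/mol.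

For the 269 pairs counted in this class, which 190 reactions make up, the sizes of the moves have these medians: 0.4 kcal/mol for a barrier, 0.2 kcal/mol for a gap; for eight of ten gaps the move is 0.5 kcal/mol or less; of the 63 pairs whose gap is called in the gas phase, the order is kept in the conductor-like model of toluene by 54, turned round by none and too close to call for 9; this pair is one of those counted.

As for a further pair of this class, the estimate of the gap in the conductor-like model of toluene is the gap in the gas phase, to within 0.5 kcal/mol in eight cases of ten; against a gap's 0.2 kcal/mol, a barrier's own median move is 0.4 kcal/mol: twice as much or more; the 0.5 kcal/mol comes from the spread of the gaps' moves and holds nothing of the error of the continuum model.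

Here the gap moves by 1.6 kcal/mol and so lies beyond the 0.5 kcal/mol that eight of ten keep; the order of the two holds, with the methoxy member the lower in the gas phase as in the conductor-like model of toluene.

How often such an estimate holds was counted on some computed cases of the class; for further cases it may hold less often.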